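I start at the reactant end of the path, with the two molecules as drawn on the left of this scheme: `CC(C)[N-:6]/[N+:5](C)=[N:2]/C.FC(F)(F)[C:8]#[CH:4]>>CC(C)[N:6]1[N:5](C)[N:2](C)[C:8](C(F)(F)F)=[CH:4]1`. Taken one at a time, they are `C/[N:2]=[N+:5](\C)[N-:6]C(C)C` and `[CH:4]#[C:8]C(F)(F)F`. The three-nitrogen molecule is a short chain. N6 carries the isopropyl group and the negative charge, N5 carries a methyl group and the positive charge, and N2 carries the other methyl group and a double bond to N5. In the alkyne, a triple bond joins C8, which carries the trifluoromethyl group, to C4, which carries a hydrogen.

The step drawn here, read from left to right, is a 1,3-dipolar cycloaddition of an azimine to an alkyne.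

Now I read the right-hand side against the left, the way I would check any ring closure on a scheme. N2-C8 and N6-C4 are the two new bonds. N2-N5 drops to a single bond and C8-C4 drops to a double bond. The ring as drawn has five atoms and runs N6, N5, N2, C8, C4 and back to N6. The trifluoromethyl group ends up on C8, next to N2, and the hydrogen ends up on C4, next to N6. The formal charges on N5 and N6 are gone in the drawing.

The drawing settles which atoms get joined. What it leaves open is what I want to know as a chemist: how high is the climb, where does the top lie, and how do the two new bonds share the work?

From here on, energies are given in electronic energy at B3LYP-D3(BJ)/def2-SVP in the gas phase, unless something else is named, and a barrier is counted from the complex of the two partners. Likewise, bond orders are Wiberg bond orders in the IAO basis.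

Where on the path is the top? The transition state lies at 48% of the stretch of the path in which the bonds change. At that spot, look at N2 and C8, and at N6 and C4. 48% into the stretch of the path in which the bonds change, the electronic energy at B3LYP-D3(BJ)/def2-SVP in the gas phase stands at 12.5 kcal/mol above the complex of the two partners; N2-C8 is 2.24 Å long (bond order 0.28), N6-C4 is 2.09 Å long (0.36).

How high is the climb to that spot? The calculation finds a barrier of 12.5 kcal/mol in electronic energy above the complex of the two partners at B3LYP-D3(BJ)/def2-SVP in the gas phase. Beside it stands a barrier of 14.8 kcal/mol in electronic energy above the complex of the two partners at ωB97M-V/def2-TZVP//B3LYP-D3(BJ)/def2-SVP in the gas phase.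

How far have the bond changes come at the top? Judged by how far the bond changes have come, the transition state is early.

Do the bonds change in one stage or in several? Along the path the bonds change in one stage.

And where does each new bond reach its halfway mark? N2-C8 is half changed at 70% of the stretch of the path in which the bonds change, and N6-C4 is half changed at 59% of that stretch.

Then look once more at N2-C8 and N6-C4. 98% into the stretch of the path in which the bonds change, the electronic energy at B3LYP-D3(BJ)/def2-SVP in the gas phase stands at 28.1 kcal/mol below the complex of the two partners; N2-C8 is 1.65 Å long (bond order 0.90), N6-C4 is 1.45 Å long (1.10).

At 98% of that stretch the path is not yet at its end: the energy there lies 31.7 kcal/mol above the minimum at the product end of the path. The step as a whole comes out with a -59.8 kcal/mol reaction energy in electronic energy between the minima at the two ends of the path at B3LYP-D3(BJ)/def2-SVP in the gas phase.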